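Exam question: trace the step `CC(C)/[CH:8]=[S+:2]/[O-:3].C/[CH:6]=[CH:4]/OC(F)(F)F>>CC(C)[C@H:8]1[S:2][O:3][C@@H:4](OC(F)(F)F)[C@@H:6]1C` along its path, from the reactant end to the product end, and state where its transition state lies and how high its barrier stands.

Two bonds have to be made, C8-C6 and O3-C4. As drawn, no link between two atoms is lost outright: C8-S2 drops to a single bond, and C6-C4 drops to a single bond. As drawn, from left to right, this step is a 1,3-dipolar cycloaddition of a sulfine (a thiocarbonyl oxide) to an alkene.

The structures show what each atom brings. In `CC(C)/[CH:8]=[S+:2]/[O-:3]`, C8 carries an isopropyl group and a hydrogen and is double-bonded to S2, which bears the formal positive charge; O3, bound to S2, bears the formal negative charge. In `C/[CH:6]=[CH:4]/OC(F)(F)F`, C6 carries a methyl group, C4 carries the trifluoromethoxy group, and these two carbons share the double bond. Each new bond joins an end of one partner to an end of the other: C8 goes to C6, and O3 goes to C4.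

The product `CC(C)[C@H:8]1[S:2][O:3][C@@H:4](OC(F)(F)F)[C@@H:6]1C` is a five-membered ring of S2, O3, C4, C6 and C8, with the isopropyl group on C8, the methyl group on C6 and the trifluoromethoxy group on C4. It carries no formal charges as drawn, and C8, C4 and C6 are drawn as stereocentres. The path followed here is exo. Endo and exo go by the alkene's methyl group here, and not by its ether group.

Three questions stand open: where the transition state lies, how high its barrier is, and what the reaction energy comes to. By bond order is meant the Wiberg bond order in the IAO basis, by charge the IAO charge. Barriers are counted from the complex of the two partners; unless something else is named they are given in electronic energy, in the gas phase, at B3LYP-D3(BJ)/def2-SVP.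

The atoms to look at are C8 and C6, and O3 and C4: 1% into the stretch of the path in which the bonds change, the electronic energy at B3LYP-D3(BJ)/def2-SVP in the gas phase stands at 9.7 kcal/mol above the complex of the two partners; C8-C6 is 2.69 Å long (bond order 0.06), O3-C4 is 2.62 Å long (0.05).

Where does the transition state lie? The transition state lies at 42% of the stretch of the path in which the bonds change. And how far have the bond changes come there? Judged by how far the bond changes have come, the transition state is early.

How high is the barrier? The step carries a 17.9 kcal/mol barrier in electronic energy above the complex of the two partners at B3LYP-D3(BJ)/def2-SVP in the gas phase. Next to it stands a 24.8 kcal/mol barrier in electronic energy above the complex of the two partners at ωB97M-V/def2-TZVP//B3LYP-D3(BJ)/def2-SVP in the gas phase. Along the path the bonds change in one stage.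

What stands between C8 and C6, and between O3 and C4, further along? 77% into the stretch of the path in which the bonds change, the electronic energy at B3LYP-D3(BJ)/def2-SVP in the gas phase stands at 3.3 kcal/mol below the complex of the two partners; C8-C6 is 1.79 Å long (bond order 0.86), O3-C4 is 1.82 Å long (0.71). At 77% of that stretch the path is not yet at its end: the energy there lies 34.9 kcal/mol above the minimum at the product end of the path. The calculation finds a -38.2 kcal/mol reaction energy in electronic energy between the minima at the two ends of the path at B3LYP-D3(BJ)/def2-SVP in the gas phase. The def2-SVP basis is too small for the bonds of oxidised sulfur. On the same geometries the more reliable ωB97M-V/def2-TZVP gives this step a reaction energy of -33.8 kcal/mol.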